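`[C:5]([N:6]1[CH2:2]c2c(C[CH2:3]1)[nH]cn2)([c:4]1sc(-c2c3ccccc3ccc2)nc1C)=[O:1]`

Methylene groups C2 and C3 sit on N6. At the other end of the bond, C5 carries O1 and the thiazole ring through C4. C2 leads to an imidazole carbon, and C3 leads to a further methylene of the same ring. Here is the molecule: `[C:5]([N:6]1[CH2:2]c2c(C[CH2:3]1)[nH]cn2)([c:4]1sc(-c2c3ccccc3ccc2)nc1C)=[O:1]`

I watch C5-N6. What happens here is a rotation around the carbon-nitrogen bond of a tertiary amide. C2 and C3 are the marks I follow. The energies and coordinates were computed with the neural network potential OrbMol v2.

A blind forecast came first, made from a note on the starting form, the drawing and the kind of step, with no number. The forecaster took C5-N6 as a tertiary amide link and tied the barrier mainly to the resonance lost when the nitrogen lone pair stopped overlapping with the carbonyl. With nothing around the molecule to stabilise the polar amide, the forecaster judged the barrier lower than it would be in a surrounding medium, and thought the thiazole on C5 weakened the amide resonance by donating into the carbonyl. The methyl beside C4 seemed to crowd the planar form and push the ring out of the carbonyl plane, which partly offset the lost conjugation. All this pointed to a value typical of an aromatic tertiary amide. The forecaster gave the start a small edge, reasoning that C2 and C3 were methylenes of like size and that the slightly acidic hydrogens of C2, beside the electron-poor imidazole carbon, may favour lying near O1. At the saddle point the forecaster pictured the nitrogen pyramidalising and C5-N6 stretching as its double-bond character went.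

Now the calculation. Counting starts at the first minimum, with gas-phase electronic energy, unless noted. I get a barrier of 12.7 kcal/mol in electronic energy. The path started from one initial conformer. Next comes a free energy barrier of 12.7 kcal/mol at 298 K and one atmosphere (low modes treated after Grimme). Then I note 14.7 kcal/mol in electronic energy for the reverse step. The second minimum sits 2.0 kcal/mol below the first in electronic energy. In free energy at 298 K the end lies at -1.5 kcal/mol against the start. OrbMol v2 approximates ωB97M-V with def2-TZVPD.

I turn to the atoms. C2 and C3 trade places: C2 is on the side of O1 in the first minimum, C3 in the second minimum. The dihedral angle O1-C5-N6-C3 reads 65° at the transition state, against about 165° in the first minimum and about 0° in the second minimum. At the saddle point the torsion angle O1-C5-N6-C2 comes to -66°; it is about 0° in the first minimum and about -150° in the second minimum. At the saddle point both groups on N6 lean toward O1, one on each face of the carbonyl plane. C5-N6 goes from 1.36 Å through 1.43 Å at the transition state to 1.37 Å. C5-O1 goes from 1.22 Å through 1.21 Å in the transition structure to 1.22 Å. C5-C4 passes from 1.49 Å through 1.46 Å at the saddle point to 1.49 Å. The total of the bond angles around N6 reads about 340° at the saddle, against 358° in the first minimum and 354° in the second minimum. C4-C5 turns as well on the way. Just one of the two ways over the top was followed.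

Now I hold the forecast against the result. The forecast of 15.0 kcal/mol for the barrier in electronic energy proved 2.3 kcal/mol too high. For the end minus the start in electronic energy the forecast stood at 0.3 kcal/mol, 2.3 kcal/mol too high. For the axis at the saddle point the forecast stood at 1.45 Å, 0.02 Å too long.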